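How high is the barrier of this step, and how long are the breaking and the forming bond at its transition state?

Let us begin with what the forecaster could see: the structures, and which bonds change. It saw no number from the calculation, so all it could do was reason from the drawings. Here is the step as drawn: `C[C:7]([CH:5]=[CH2:2])(C)[O:4][c:8]1c(c[c:3]([cH:6][cH:9]1)-c1c(cc2c(c1C)cc(C)cc2)C)O>>Cc1cc2ccc(C)cc2c(c1[C:3]1=[CH:6][C@@H:9]([CH2:2][CH:5]=[C:7](C)C)[C:8](=[O:4])C(O)=C1)C`

What happens here is a Claisen shift of an allyl aryl ether.

Read the reactant with me. O4 links the ring carbon C8 to C7, and C7 bears two methyl groups and a vinyl group made of C5 and C2. C9 is the ring carbon next to C8 that carries a hydrogen. The other ring neighbour of C8 bears the hydroxyl group, and a naphthalene ring with three methyl groups stands on C3. Now read the product. C2-C9 forms and C7-O4 breaks. O4-C8 becomes a double bond, and so do C5-C7 and C6-C3. C2-C5 turns into a single bond, as do C8-C9 and C9-C6.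

The forecaster reasoned that the two methyl groups on C7 would stabilise developing allyl-cation-like character and would weaken C7-O4. It expected the barrier to fall below that of the parent allyl phenyl ether. It judged the neighbouring hydroxyl group to be roughly neutral for the barrier. The forecaster pictured a dissociative transition state, close to an aryloxy and dimethylallyl pair, with both partial bonds long. It expected C7-O4 to be stretched beyond its length in the unsubstituted ether. It reasoned that C2-C9 would stay long because cleavage would come before bond formation. The forecaster guessed one value for the barrier and one length for each of these two bonds.

Now we can turn to the calculation.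

A neural network potential named OrbMol v2 supplied both geometries and energies.

For all that comes next, counting starts at the starting minimum, with gas-phase electronic energy.

This step has a reaction energy of 6.0 kcal/mol from one end of the path to the other. For the height of the saddle point, the calculation finds a barrier of 30.5 kcal/mol. The blind forecast of 28.0 kcal/mol for the barrier lies 2.5 kcal/mol under the calculated value. The path was followed from a single initial conformer.

What does the saddle point look like? Wiberg bond orders are those of GFN2-xTB. On the ring side, the structure has an O4-C8 bond order of 1.42 at the saddle point, a C8-C9 bond order of 1.21 and a C9-C6 bond order of 1.28. Beside the naphthalene group stands a C6-C3 bond order of 1.53. The chain shows a C5-C7 bond order of 1.40 and a C2-C5 bond order of 1.50. The two bonds you asked about carry a C7-O4 bond order of 0.25 and a C2-C9 bond order of 0.30.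

Now their lengths, taking the breaking bond at the start. The calculation places C7-O4 at 1.46 Å at the path's reactant end, against C7-O4 at 2.16 Å at the saddle. The guess of 2.40 Å for C7-O4 is 0.24 Å longer than the calculated value.

The forming bond appears with a C2-C9 length of 1.57 Å at the end of the path, against C2-C9 at 2.21 Å at the saddle point. The forecast of 2.50 Å for C2-C9 is 0.29 Å longer than the calculated value. The potential mimics ωB97M-V in def2-TZVPD. The energy of the saddle point was lowered by three tenths of a kcal/mol, to match DFT on similar steps.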